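`C1O[C@@:4]1([C:1]#[N:5])[CH2:7][CH3:9]`

Student: How much does the barrier of this fragmentation depend on the level at which I evaluate it?

Tutor: Let us begin with the bonds. N5-H9 forms. C9-H9 breaks, and C7-C4 breaks too. You can read this off the labelled reaction, `C1O[C@@:4]1([C:1]#[N:5])[CH2:7][CH3:9]>>[CH2:9]=[CH2:7].C1O[C:4]1=[C:1]=[NH:5]`. The starting molecule `[CH3:9][CH2:7][C@@:4]1([C:1]#[N:5])CO1` carries an ethyl group and a cyano group on C4, which is also a member of the three-membered ring with the oxygen atom. H9 sits on C9, the outer carbon of the ethyl group, and has to travel to N5, the nitrogen of the cyano group. Once C7 has let go of C4, the two ethyl carbons leave as `[CH2:9]=[CH2:7]`, where C9-C7 rises to a double bond. What remains is `[NH:5]=[C:1]=[C:4]1CO1`: C4-C1 rises to a double bond, and C1-N5 drops to a double bond. Count the atoms that take part: N5, H9, C9, C7, C4 and C1. At the saddle point these reacting atoms form a ring of six atoms.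

Now to your question. The saddle point and the minima on both sides of it were optimised at B3LYP-D3(BJ)/def2-SVP, and every other level is a single point on those structures. What does each of the other levels give for the climb? What does the dispersion term do to it? How large is the shift against the level of the geometries?

A convention comes before any number: energies are given in electronic energy at B3LYP-D3(BJ)/def2-SVP in the gas phase, unless something else is named, and a barrier is counted from the minimum at the reactant end of the path.

For the climb itself, keeping the structures of the saddle point and of the minima on both sides as B3LYP-D3(BJ)/def2-SVP gave them, the barrier in electronic energy above the minimum at the reactant end of the path in the gas phase is 73.3 kcal/mol at B3LYP-D3(BJ)/def2-SVP, 74.2 kcal/mol at B3LYP/def2-SVP, 80.4 kcal/mol at M06-2X/def2-TZVP and 81.7 kcal/mol at ωB97M-V/def2-TZVP.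

The reaction energy deserves a paragraph of its own. The level of the geometries yields a reaction energy of 64.3 kcal/mol in electronic energy between the minima at the two ends of the path at B3LYP-D3(BJ)/def2-SVP in the gas phase. Leaving out the dispersion term, one obtains a reaction energy of 63.0 kcal/mol in electronic energy between the minima at the two ends of the path at B3LYP/def2-SVP//B3LYP-D3(BJ)/def2-SVP in the gas phase. Then comes a reaction energy of 67.4 kcal/mol in electronic energy between the minima at the two ends of the path at M06-2X/def2-TZVP//B3LYP-D3(BJ)/def2-SVP in the gas phase. The remaining level has a reaction energy of 68.3 kcal/mol in electronic energy between the minima at the two ends of the path at ωB97M-V/def2-TZVP//B3LYP-D3(BJ)/def2-SVP in the gas phase.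

Now the shifts of the barrier, in the same order of levels. As for the dispersion term, at B3LYP-D3(BJ)/def2-SVP, in electronic energy, the D3(BJ) dispersion term moves the barrier, counted from the minimum at the reactant end of the path, by 1.0 kcal/mol, which counts as about the same. Next, going from B3LYP-D3(BJ)/def2-SVP to M06-2X/def2-TZVP//B3LYP-D3(BJ)/def2-SVP, in electronic energy in the gas phase, raises the barrier, counted from the minimum at the reactant end of the path, by 7.2 kcal/mol. Finally, going from B3LYP-D3(BJ)/def2-SVP to ωB97M-V/def2-TZVP//B3LYP-D3(BJ)/def2-SVP, in electronic energy in the gas phase, raises the barrier, counted from the minimum at the reactant end of the path, by 8.4 kcal/mol.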